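How much does it cost to bond the radical carbon of the substrate to the open end of methyl acrylate?

The step as drawn is `N(C1=NC(=O)/C(S1)=C/c1oc(CC)cc1)[CH:6]c1ccc(cc1)F.[CH2:3]=[CH:1]C(OC)=O>>CCc1oc(cc1)/C=C1\SC(N[C@H:6](c2ccc(cc2)F)[CH2:3][CH:1]C(=O)OC)=NC1=O`. What happens here is an addition of a carbon radical to an alkene bearing an acceptor group.

Which bonds have to change? One bond forms, C6-C3, and none breaks. C3-C1 falls to a single bond.

What surrounds the reacting atoms? C6 carries one hydrogen, a nitrogen and a benzene ring with fluorine on it; that nitrogen is attached to the ring that holds sulfur. C3 is the bare methylene end of the alkene, and its neighbour C1 bears the ester group. In the product, the radical carbon as drawn is C1, right next to that ester group. The furan ring, with its ethyl group, and the alkene joined to it are drawn the same on both sides.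

How close do C6 and C3 come at the saddle point? The computation finds C6-C3 at 2.15 Å at the saddle.

And what of the alkene bond, which carries the new bond at one of its carbons? The three structures show C3-C1 at 1.33 Å at the start of the path, a C3-C1 distance of 1.36 Å at the saddle point and a C3-C1 distance of 1.48 Å in the path's last minimum.

How does the new bond look in the product? That structure has C6-C3 of length 1.55 Å at the product end.

How high is the climb, then? For the energies, the scale is gas-phase free energy (low modes after Grimme, 1 atm and 298 K), from the partners' complex. Both geometries and energies rest on the neural network potential OrbMol v2. This step has a barrier that comes to 12.9 kcal/mol. The start is one located arrangement of the partners, in one conformer, which need not be the lowest.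

Where does the step finish? The calculation assigns it a reaction energy of -7.1 kcal/mol between the path's two minima. The potential stands in for ωB97M-V with def2-TZVPD.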